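Start with what is drawn: `Cl/[CH:5]=[CH:6]/[CH:7]=[CH2:2].O=C1OCC[C:3]1=[CH2:8]>>O=C1OCC[C@@:3]12[C@H:5](Cl)[CH:6]=[CH:7][CH2:2][CH2:8]2`. Chlorine sits on C5, at one end of the chain C5, C6, C7, C2, and C2 at the other end is a bare methylene end. In the second molecule, C8 is a methylene end double-bonded to C3. C3 stands right next to the carbonyl carbon of a five-membered ring that holds an ester group.

What must change? C2-C8 forms and C5-C3 forms, so a new six-membered ring closes, and C3 is shared by both rings. C7-C6 rises to a double bond, while C6-C5 and C2-C7 each drop to a single bond, and C8-C3 drops to a single bond too. The step drawn here, read from left to right, is a Diels-Alder reaction.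

How high should the climb be? The forecaster reasoned that the carbonyl group next to C3 would activate the double bond. It thought that the chlorine and the new spiro centre would partly cancel that activation. It expected a barrier somewhat below that of an unactivated diene and alkene. The forecaster reasoned that turning two pi bonds into two sigma bonds should be strongly downhill. It expected the spiro junction and the lost conjugation of the alkene with the ester to offset part of that.

Now leave the drawing. Here the level is ωB97M-V/def2-TZVP//B3LYP-D3(BJ)/def2-SVP in the gas phase, energies are told in electronic energy and a barrier is measured from the separated molecules, save where something else is named. The calculation gives a barrier that comes to 17.1 kcal/mol in electronic energy above the separated molecules at ωB97M-V/def2-TZVP//B3LYP-D3(BJ)/def2-SVP in the gas phase. The blind forecast of 19.5 kcal/mol for the barrier in electronic energy above the separated molecules at ωB97M-V/def2-TZVP//B3LYP-D3(BJ)/def2-SVP in the gas phase came out 2.4 kcal/mol too high.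

But where do you start counting? Begin at the complex that the two partners form, and you have a barrier that comes to 21.4 kcal/mol in electronic energy above the complex of the two partners at ωB97M-V/def2-TZVP//B3LYP-D3(BJ)/def2-SVP in the gas phase. And at the level of the geometry itself? There, counted from the complex of the two partners the barrier in electronic energy at B3LYP-D3(BJ)/def2-SVP in the gas phase is 6.8 kcal/mol higher than counted from the separated molecules. Keep basis-set superposition in mind: with a double-zeta basis, partners that sit close use each other's basis functions, so the complex and the saddle point both come out a few kcal/mol too low relative to the separated molecules.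

What happens if you change the method? Hold the structures still and compare: level after level on the same structures (the saddle point and the minima on both sides, from B3LYP-D3(BJ)/def2-SVP), the barrier in electronic energy above the separated molecules in the gas phase reads 9.4 kcal/mol at B3LYP-D3(BJ)/def2-SVP, 12.7 kcal/mol at M06-2X/6-31G(d), 15.9 kcal/mol at M06-2X/def2-TZVP, 14.4 kcal/mol at ωB97X-D/def2-SVP and 17.1 kcal/mol at ωB97M-V/def2-TZVP. Take each method in turn against the geometry's own level. Going from B3LYP-D3(BJ)/def2-SVP to M06-2X/6-31G(d)//B3LYP-D3(BJ)/def2-SVP, in electronic energy in the gas phase, raises the barrier, counted from the separated molecules, by 3.3 kcal/mol. Next, going from B3LYP-D3(BJ)/def2-SVP to M06-2X/def2-TZVP//B3LYP-D3(BJ)/def2-SVP, in electronic energy in the gas phase, raises the barrier, counted from the separated molecules, by 6.5 kcal/mol. Finally, going from B3LYP-D3(BJ)/def2-SVP to ωB97X-D/def2-SVP//B3LYP-D3(BJ)/def2-SVP, in electronic energy in the gas phase, raises the barrier, counted from the separated molecules, by 5.0 kcal/mol.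

Where does the step lead? The step has a reaction energy of -48.7 kcal/mol in electronic energy between the separate, relaxed molecules of the two sides at ωB97M-V/def2-TZVP//B3LYP-D3(BJ)/def2-SVP in the gas phase. The blind forecast of -38.0 kcal/mol for the reaction energy in electronic energy between the separate, relaxed molecules of the two sides at ωB97M-V/def2-TZVP//B3LYP-D3(BJ)/def2-SVP in the gas phase came out 10.7 kcal/mol too high. The path shows a reaction energy of -44.4 kcal/mol in electronic energy between the minima at the two ends of the path at ωB97M-V/def2-TZVP//B3LYP-D3(BJ)/def2-SVP in the gas phase. The geometry's own level shows a reaction energy of -40.9 kcal/mol in electronic energy between the minima at the two ends of the path at B3LYP-D3(BJ)/def2-SVP in the gas phase.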